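Let us draw both sides on the board and read what sits around the reacting atoms: `C[S:3]Cc1ccc(F)cc1.C[CH:1](C)[Cl:6]>>C[S@+:3](Cc1ccc(F)cc1)[CH:1](C)C.[Cl-:6]`. On the left, S3 carries a methyl group and a benzyl group, and the ring of that benzyl group has a fluorine para to the methylene. C1 carries two methyl groups, one hydrogen and Cl6. On the right, S3 bears three carbon groups and a positive charge, and Cl6 stands alone as chloride. So S3-C1 forms and C1-Cl6 breaks. The step drawn here, read from left to right, is a bimolecular alkylation of a sulfide by an alkyl halide to a sulfonium salt.

What can we say before any number? From these structures one would expect a neutral sulfur to be a weak nucleophile, though a soft and polarizable one. One would expect the two methyl groups on C1 to make the back-side approach harder. The forecaster judged chloride an acceptable leaving group, though not an excellent one. The forecaster reasoned that the course would depend on how well the medium stabilizes the separating charges. The forecaster thought that a bare chloride would not be lavishly stabilized. It reasoned from these points to a figure for the barrier. The forecaster assumed that the medium would recover much of the cost of separating charge, but it thought that some of the cost would remain. It also judged that the cation with its isopropyl group would not be a particularly stable one. The forecaster expected the step to end uphill in electronic energy.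

Now we need a common ground for the numbers: barriers are counted from the separated molecules; unless something else is named they are given in electronic energy, in a conductor-like polarizable continuum model of acetonitrile, at ωB97M-V/def2-TZVP//B3LYP-D3(BJ)/ma-def2-SVP (with p functions on hydrogen); the geometries were optimised in that medium too. The calculation places the saddle point at a barrier of 23.3 kcal/mol in electronic energy above the separated molecules at ωB97M-V/def2-TZVP//B3LYP-D3(BJ)/ma-def2-SVP (with p functions on hydrogen) in a conductor-like polarizable continuum model of acetonitrile. The blind forecast of 29.0 kcal/mol for the barrier in electronic energy above the separated molecules at ωB97M-V/def2-TZVP//B3LYP-D3(BJ)/ma-def2-SVP (with p functions on hydrogen) in a conductor-like polarizable continuum model of acetonitrile lies 5.7 kcal/mol over the calculated value.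

We take the kinds of energy in turn, starting from that bare electronic value. With zero-point terms included, we write down a barrier of 22.8 kcal/mol in electronic energy with zero-point energy above the separated molecules at ωB97M-V/def2-TZVP//B3LYP-D3(BJ)/ma-def2-SVP (with p functions on hydrogen) in a conductor-like polarizable continuum model of acetonitrile. Next on the board comes a barrier of 23.4 kcal/mol in enthalpy above the separated molecules at ωB97M-V/def2-TZVP//B3LYP-D3(BJ)/ma-def2-SVP (with p functions on hydrogen) in a conductor-like polarizable continuum model of acetonitrile. The free energy column opens with a barrier of 33.0 kcal/mol in free energy (harmonic, 1 atm) above the separated molecules at ωB97M-V/def2-TZVP//B3LYP-D3(BJ)/ma-def2-SVP (with p functions on hydrogen) in a conductor-like polarizable continuum model of acetonitrile.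

The treatment of low modes after Grimme gives each vibration an entropy between that of a harmonic oscillator and that of a free rotor, closer to the rotor the softer the vibration, while zero-point energy and enthalpy stay harmonic. With that treatment we have a barrier of 34.8 kcal/mol in free energy (low modes after Grimme, 1 atm) above the separated molecules at ωB97M-V/def2-TZVP//B3LYP-D3(BJ)/ma-def2-SVP (with p functions on hydrogen) in a conductor-like polarizable continuum model of acetonitrile. The molar standard state brings a barrier of 31.1 kcal/mol in free energy (harmonic, 1 M) above the separated molecules at ωB97M-V/def2-TZVP//B3LYP-D3(BJ)/ma-def2-SVP (with p functions on hydrogen) in a conductor-like polarizable continuum model of acetonitrile. Both changes at once give a barrier of 32.9 kcal/mol in free energy (low modes after Grimme, 1 M) above the separated molecules at ωB97M-V/def2-TZVP//B3LYP-D3(BJ)/ma-def2-SVP (with p functions on hydrogen) in a conductor-like polarizable continuum model of acetonitrile.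

Now we keep the saddle point and the minima as they stand and change only the method behind the energies. On the geometries optimised at B3LYP-D3(BJ)/ma-def2-SVP (with p functions on hydrogen), the saddle point's and those of the minima on both sides, the barrier in electronic energy above the separated molecules in a conductor-like polarizable continuum model of acetonitrile comes to 13.7 kcal/mol at B3LYP-D3(BJ)/ma-def2-SVP (with p functions on hydrogen), 16.8 kcal/mol at B3LYP-D3(BJ)/def2-TZVP, 23.3 kcal/mol at ωB97X-D/def2-TZVP and 23.3 kcal/mol at ωB97M-V/def2-TZVP.

Last we turn to the surrounding medium. Going from the gas phase to a conductor-like polarizable continuum model of dichloromethane at B3LYP-D3(BJ)/ma-def2-SVP (with p functions on hydrogen), both on the geometries optimised in a conductor-like polarizable continuum model of acetonitrile, in electronic energy, lowers the barrier, counted from the separated molecules, by 10.2 kcal/mol. Going from the gas phase to a conductor-like polarizable continuum model of acetonitrile at B3LYP-D3(BJ)/ma-def2-SVP (with p functions on hydrogen), both on the geometries optimised in a conductor-like polarizable continuum model of acetonitrile, in electronic energy, lowers the barrier, counted from the separated molecules, by 11.6 kcal/mol. Going from the gas phase to a conductor-like polarizable continuum model of water at B3LYP-D3(BJ)/ma-def2-SVP (with p functions on hydrogen), both on the geometries optimised in a conductor-like polarizable continuum model of acetonitrile, in electronic energy, lowers the barrier, counted from the separated molecules, by 11.8 kcal/mol.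

Where does the step lead? The path ends with a reaction energy in electronic energy between the minima at the two ends of the path at B3LYP-D3(BJ)/ma-def2-SVP (with p functions on hydrogen) in a conductor-like polarizable continuum model of acetonitrile that comes to -7.6 kcal/mol. The calculation also has a reaction energy in electronic energy between the minima at the two ends of the path at ωB97M-V/def2-TZVP//B3LYP-D3(BJ)/ma-def2-SVP (with p functions on hydrogen) in a conductor-like polarizable continuum model of acetonitrile that comes to -3.9 kcal/mol. The two free sides show a reaction energy in electronic energy between the separate, relaxed molecules of the two sides at ωB97M-V/def2-TZVP//B3LYP-D3(BJ)/ma-def2-SVP (with p functions on hydrogen) in a conductor-like polarizable continuum model of acetonitrile that comes to 1.4 kcal/mol. The blind forecast of 10.0 kcal/mol for the reaction energy in electronic energy between the separate, relaxed molecules of the two sides at ωB97M-V/def2-TZVP//B3LYP-D3(BJ)/ma-def2-SVP (with p functions on hydrogen) in a conductor-like polarizable continuum model of acetonitrile lies 8.6 kcal/mol over the calculated value.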